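Which groups sit on the atoms that react in `C[C:6]1=[C:9](C)[C@H:4](Cl)[C:5]1=O>>C[C:6](/[C:9](C)=[CH:4]\Cl)=[C:5]=O`? C4 bears a chlorine and a hydrogen, C5 bears the carbonyl oxygen, and C6 and C9 each bear a methyl group.

The step drawn here, read from left to right, is an electrocyclic ring opening of a cyclobutenone to a vinylketene.

What are the two molecules? The cyclobutenone is a ring of four carbons, C4, C5, C6 and C9, with its carbon-carbon double bond between C6 and C9 and its carbonyl carbon next to the chlorine-bearing C4. The vinylketene is an open chain, with the ketene unit at C5 and C6 and the chlorinated alkene unit at C9 and C4.

Which bonds change? C5-C4 breaks, and the ring opens there. C5-C6 rises to a double bond. C9-C4 rises to a double bond. C6-C9 drops to a single bond.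

Every barrier is taken from the reactant at its lowest located minimum; the barriers told here are electronic energies, all at B3LYP-D3(BJ)/def2-SVP; nothing was optimised in a solvent model: the gas-phase geometries are kept, and the energy in such a model is computed on them as they are. For this step a barrier of 35.5 kcal/mol in the gas phase stands beside one of 37.1 kcal/mol in a conductor-like polarizable continuum model of acetonitrile, and the shift is +1.6 kcal/mol. Taking the 919 counted steps of the class together, the median shift of the barrier is +1.4 kcal/mol; eight of ten lie between +0.4 kcal/mol and +2.1 kcal/mol; this step belongs to those counted and lies within that span. As for a further step of this class, its barrier in the gas phase plus 1.4 kcal/mol stands for the one in the conductor-like model of acetonitrile, plus or minus 1.0 kcal/mol, the farthest that the span runs from its median; the margin takes up the spread of the shift: how near a continuum model comes to a real solvent is another matter; at 1.0 kcal/mol the margin is over half of the median's 1.4 kcal/mol: the rule says which way the barrier shifts rather than how far. With this step's own numbers the rule reads 35.5 kcal/mol plus 1.4 kcal/mol, or 36.9 kcal/mol; the barrier computed in the conductor-like model of acetonitrile is 37.1 kcal/mol; the gap, 0.2 kcal/mol, lies inside the margin; with nothing added the gap would be 1.6 kcal/mol.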